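What can be read off the drawings before any number is asked for? The hydrogen member is `O=[C:7]1O[CH:8]=[CH:1][CH:6]1O`, a five-membered ring in which the carbonyl carbon C7 is bonded to C6, and C6 bears a hydroxy group. C8 carries the ring oxygen and is drawn with a double bond to C1. In the product `O=[C:7]1O[CH:8]1/[CH:1]=[CH:6]/O` a three-membered ring has appeared. C7-C8 forms, C6-C7 breaks, C6-C1 rises to a double bond and C8-C1 drops to a single bond. The four reacting atoms make a ring of four at the transition state. The hydroxy member, `O=[C:7]1O[CH:8]=[C:1](O)[CH:6]1O`, gives `O=[C:7]1O[CH:8]1/[C:1](O)=[CH:6]/O` by the same set of changes.

What is changed, and where? The group on C1 is hydrogen in one member and hydroxy in the other. C1 gains and loses no bond as drawn. It sits between C8 and C6, each of which does.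

What would one expect from that position? The forecaster pictured C8, C1 and C6 as an allylic unit over which the acyl carbon migrates, and it thought that any charge or radical character would be weakest at C1. The forecaster reasoned that a hydroxy group there should give only a small electronic gain. It expected the product with two hydroxy groups on one double bond to be somewhat stabilised, and it expected the transition state to share part of that benefit. The forecaster concluded that the hydroxy member should have the lower barrier by a small margin.

What has to be fixed before an energy means anything? For everything below, the level is B3LYP-D3/TZVP in the gas phase and the energies are given in electronic energy, unless something else is named; a barrier is counted from the reactant as the data set optimised it on its own. The energies are the RGD1 data set's own, at B3LYP-D3/TZVP; the set assigned each saddle point to its reaction with a trained classifier and reports no path followed from any of them at a DFT level; bond orders and charges are ours, at B3LYP-D3(BJ)/def2-SVP on the data set's geometries.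

Which member, then? On the two barriers: the blind forecast that the hydroxy member would have the lower barrier holds: the barrier in electronic energy at B3LYP-D3/TZVP in the gas phase (above the reactant as the data set optimised it on its own) for the hydrogen member, 75.0 kcal/mol, is higher than that for the hydroxy member, 68.1 kcal/mol. How wide is the gap? The calculation gives that the barrier in electronic energy at B3LYP-D3/TZVP in the gas phase (above the reactant as the data set optimised it on its own) of the hydroxy member lies 6.9 kcal/mol below that of the hydrogen member. On its size: the blind forecast of 2.0 kcal/mol for the gap by which the hydroxy member would lie below the other, both barriers taken in electronic energy at B3LYP-D3/TZVP in the gas phase (above the reactant as the data set optimised it on its own), came out 4.9 kcal/mol too small.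

What do the two saddle points look like? A yardstick comes before that: bond orders are Wiberg bond orders in the IAO basis, at B3LYP-D3(BJ)/def2-SVP on the data set's geometries. C6 is a neighbour of C1, and the bond to ask about is C6-C7. The calculation finds that the share of its change in bond order that C6-C7 has made at the transition state of the hydrogen member, 71%, is larger than that at the transition state of the hydroxy member, 65%. What of C7-C8 and the average? There the two members are about the same in the mean share of their change in bond order that the two forming and breaking bonds have made and the share of its change in bond order that C7-C8 has made, all at the transition state. Within the hydrogen member, C6-C7 is further along than C7-C8 at the transition state of the hydrogen member. How evenly do the bonds change? The calculation gives that the synchronicity at the transition state of the hydroxy member, 0.86, is larger than that at the transition state of the hydrogen member, 0.78. As to position, the transition state is central in both members. What about the product side? The calculation gives that the reaction energy in electronic energy at B3LYP-D3/TZVP in the gas phase (between the molecules of the two sides, each as the data set optimised it on its own) for the hydrogen member, 23.3 kcal/mol, is higher than that for the hydroxy member, 19.7 kcal/mol.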